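`C[C@@:11]12[CH:3]=[CH:8][C@@H:5]([C:6](=O)[O:4]1)[CH:7]=[C:2]2C(F)(F)F>>C[c:11]1[cH:3][cH:8][cH:5][cH:7][c:2]1C(F)(F)F.O=[C:6]=[O:4]`

`C[C@:11]12[CH:3]=[CH:8][C@H:5]([C:6](=O)[O:4]1)[CH:7]=[C:2]2CO>>C[c:11]1[cH:3][cH:8][cH:5][cH:7][c:2]1CO.O=[C:6]=[O:4]`

The two reactions shown share their class: either one, taken from left to right as drawn, is a retro-Diels-Alder loss of carbon dioxide from the bicyclic adduct of a 2-pyrone and an alkyne.

In the trifluoromethyl member and the hydroxymethyl member alike, the left-hand side is one bicyclic molecule: a six-membered carbon ring of C11, C3, C8, C5, C7 and C2, bridged between C5 and C11 by the lactone unit of C6 and O4, with a methyl group on C11. The right-hand side of each holds two molecules, carbon dioxide and a substituted benzene ring. Two bonds break, the same two in both members: C5-C6 and C11-O4. With them gone, C6 and O4 stand in the carbon dioxide, where O4-C6 rises to a double bond. No new bond joins atoms that are unbonded on the left. In the six-membered ring, C8-C3 and C7-C2 are drawn double on the left-hand side and are benzene ring bonds on the right, where C5-C8, C5-C7, C3-C11 and C11-C2 gain double-bond character. The one group that changes is the group on C2: trifluoromethyl in the trifluoromethyl member, hydroxymethyl in the hydroxymethyl member. On the left-hand side it sits on C2, next to C11, which loses O4, and C7 stands between C2 and C5, which loses C6. On the right-hand side it sits on the ring carbon next to the methyl-bearing C11.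

Lower means further towards the negative; at 1.0 kcal/mol or less apart, two reaction energies are too close to call; a reaction energy is, for both members, the difference between the separate, relaxed molecules of the two sides, left-hand side subtracted from right-hand side; the four reaction energies are electronic energies, computed for the gas phase; reactants and products keep the structures optimised at B3LYP-D3(BJ)/def2-SVP, at whichever level their energy is computed.

The reaction energies at B3LYP/def2-SVP are -52.5 kcal/mol (the trifluoromethyl member) and -50.8 kcal/mol (the hydroxymethyl member); the two differ by 1.7 kcal/mol, with the trifluoromethyl member the lower.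

At B3LYP-D3(BJ)/def2-SVP the reaction energy of the trifluoromethyl member is -46.7 kcal/mol and that of the hydroxymethyl member -45.0 kcal/mol; the trifluoromethyl member's reaction energy is the lower of the two, by 1.7 kcal/mol.

The difference, the hydroxymethyl member's reaction energy less the trifluoromethyl member's, is what a formal exchange would cost or give: the hydroxymethyl member's reaction forwards together with the trifluoromethyl member's backwards.

The shifts from B3LYP/def2-SVP to B3LYP-D3(BJ)/def2-SVP are +5.8 kcal/mol (the trifluoromethyl member) and +5.8 kcal/mol (the hydroxymethyl member); the difference is +1.7 kcal/mol both times: unchanged to the tenth.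

In this class, where 329 pairs of 247 reactions are counted, 0.2 kcal/mol is the median size of a difference's change, 5.8 kcal/mol that of a reaction energy's shift; in eight pairs out of ten the change is 0.4 kcal/mol or less; for the 251 pairs that can be ranked at B3LYP/def2-SVP, the ranking at B3LYP-D3(BJ)/def2-SVP is the same in 239, reversed in none and too close to call in 12; the pairs counted for the class include this pair.

If a pair is a new one of this class, the difference at B3LYP-D3(BJ)/def2-SVP can be put equal to the one at B3LYP/def2-SVP, a rule that is off by 0.4 kcal/mol or less eight times out of ten; the lower member stays the lower in 239 of 251 pairs that can be ranked; single reaction energies are shifted at least twice as much, 5.8 kcal/mol against 0.2 kcal/mol in the median; the counts compare one setting with the other and give no verdict on either level.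

In this pair the difference is the same to the tenth at both settings, within the rule's 0.4 kcal/mol; the ranking is the same both times: the trifluoromethyl member lies lower at B3LYP/def2-SVP and at B3LYP-D3(BJ)/def2-SVP.

How often such an estimate holds was counted on some computed cases of the class; for further cases it may hold less often.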